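We begin at the reactant end of the path, where the two partners stand intact, and we write the whole step on the board: `c1coc(-[c:5]2nc[cH:9][n:2][n:3]2)c1.Fc1cccc([C:4]#[CH:8])c1>>Fc1cccc(-[c:4]2[c:5](-c3ccco3)nc[cH:9][cH:8]2)c1.[N:2]#[N:3]`. The six-membered ring of `c1coc(-[c:5]2nc[cH:9][n:2][n:3]2)c1` holds three nitrogen atoms and three carbon atoms, and a furan ring hangs on it. That furan ring is bonded to C5. C5 is bonded to N3, N3 to N2, and N2 to C9, which carries a hydrogen. In `[CH:8]#[C:4]c1cccc(F)c1` we have a terminal alkyne: C4 carries the fluorinated benzene ring, and C8 carries a hydrogen. Reading the two sides against each other, C5-C4 forms and C9-C8 forms, while C5-N3 breaks and N2-C9 breaks. N2 and N3 leave the ring as `N#N`. C4 ends up bonded to C5, and C8 to C9, so the fluorinated ring and the furan ring stand on neighbouring carbons of the new ring in `Fc1cccc(-c2cccnc2-c2ccco2)c1`.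

As drawn, from left to right, this step is a Diels-Alder reaction of a triazine or pyridazine with an alkyne in which dinitrogen leaves in the same kinetic step. From the saddle point the path followed at this level leads down to the aromatic ring and dinitrogen and passes the bicyclic adduct's geometry without stopping at a minimum.

We need two conventions for the reading that comes. Unless something else is named, an energy here is an electronic energy at B3LYP-D3(BJ)/def2-SVP in the gas phase, and a barrier is counted from the complex of the two partners. By bond order is meant the Wiberg bond order in the IAO basis.

Where does the transition state lie? 14% of the stretch of the path in which the bonds change lies before the transition state. We look at C9-C8 and C5-C4, and at C5-N3 and N2-C9: at 14% of the stretch of the path in which the bonds change the electronic energy at B3LYP-D3(BJ)/def2-SVP in the gas phase is 23.2 kcal/mol above the complex of the two partners, with C5-C4 at 2.75 Å (bond order 0.13), C9-C8 at 1.87 Å (0.53), C5-N3 at 1.38 Å (1.25), N2-C9 at 1.40 Å (1.18). How high is the transition state? The calculation gives a 23.2 kcal/mol barrier in electronic energy above the complex of the two partners at B3LYP-D3(BJ)/def2-SVP in the gas phase. Beside it stands a 30.1 kcal/mol barrier in electronic energy above the complex of the two partners at ωB97M-V/def2-TZVP//B3LYP-D3(BJ)/def2-SVP in the gas phase.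

How much of their change have the four bonds made at the transition state? The four forming and breaking bonds have made 19% of their change in bond order at the transition state, on average: by that measure (under 40% early, over 60% late) it is early; where it lies on the way, in per cent of the stretch, is another measure. Between the two new bonds, which has come further at that point? At the transition state, C9-C8 is further along than C5-C4.

Do the four bonds change together or one after the other? Along the path C9-C8 changes before C5-C4, and along the path C5-C4 changes before C5-N3. And how do C5-N3 and N2-C9 move relative to each other? Along the path N2-C9 and C5-N3 change together. How far into the stretch does each bond reach the midpoint of its change? C9-C8 has made half of its change by 20% of the stretch of the path in which the bonds change, and C5-C4 has made half of its change by 46% of that stretch. C5-N3 has made half of its change by 69% of that stretch, and N2-C9 has made half of its change by 68% of that stretch. The path runs in two stages through a single transition state, with no minimum between them.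

Now we look at C5-N3 and N2-C9: at 75% of the stretch of the path in which the bonds change the electronic energy at B3LYP-D3(BJ)/def2-SVP in the gas phase is 13.1 kcal/mol below the complex of the two partners, with C5-C4 at 1.50 Å (bond order 1.05), C9-C8 at 1.46 Å (1.14), C5-N3 at 1.80 Å (0.54), N2-C9 at 1.79 Å (0.56). From the point at 75% of that stretch the energy has 76.7 kcal/mol yet to fall to the minimum at the product end of the path. The calculation assigns the step a -89.8 kcal/mol reaction energy in electronic energy between the minima at the two ends of the path at B3LYP-D3(BJ)/def2-SVP in the gas phase.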